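Student: In the step `C#C[C@@:9]12C[O:5][C@@H:2]1C2>>C#C[C@@H:9]1C[O+:5]=[C-:2]C1`, which bonds have to be made and broken, and what does the calculation say about its barrier?

Tutor: C9-H2 has to form, C2-H2 and C9-C2 have to break, and C2-O5 rises to a double bond. What is called its class here: steps of two public data sets, computed anew, whose bonds form, break and change in order between the same elements and in the same pattern as this one's.

Now take the reactant, `C#C[C@@:9]12C[O:5][C@@H:2]1C2`, piece by piece. It is a bicyclic ether with five ring atoms. C9 and C2 are the two bridgehead carbons, joined directly by C9-C2. Two bridges run between them. One is a lone methylene group. The other is a methylene group and O5, with the methylene on C9 and O5 on C2. C9, C2 and the lone methylene form a three-membered ring. C9, C2, O5 and the other methylene form a four-membered ring. The two rings share C9-C2.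

Next, look at what sits on the reacting atoms. C9 carries the ethynyl group and bears no hydrogen. The triple bond of that group stands in both structures. C2 carries H2 and is bonded to O5, the ring oxygen, whose other neighbour is a methylene group. H2 is the one hydrogen that changes its carbon: it leaves C2 and ends on C9. At the saddle point C9, C2 and H2 form a ring of three atoms, and C2-O5 lies outside it.

The product, `C#C[C@H:9]1C[C-:2]=[O+:5]C1`, has a single five-membered ring, made up of C9, a methylene group, O5, C2 and a second methylene group. C9 now bears the former H2 beside the ethynyl group. C2 bears no hydrogen and carries a formal negative charge, and O5 carries a formal positive charge across the new double bond.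

The geometries come from B3LYP-D3(BJ)/def2-SVP; the barriers, electronic energies in the gas phase, count from the minimum at the reactant end of the path. The barrier of this step: 60.2 kcal/mol at B3LYP/def2-SVP; 59.8 kcal/mol at B3LYP-D3(BJ)/def2-SVP; the move, -0.4 kcal/mol. That move has a median of -0.3 kcal/mol in its class (223 steps computed alike) and runs from -0.6 kcal/mol to +0.2 kcal/mol in eight of ten: this step lies inside that span. A small median move, -0.3 kcal/mol: what counts on a next step of this class computed alike is the allowance, 0.5 kcal/mol around the barrier at B3LYP/def2-SVP with the median added: it held in eight of ten or more of these steps. For this step too the sum came within the allowance: 59.9 kcal/mol, 0.1 kcal/mol from its barrier at B3LYP-D3(BJ)/def2-SVP; with nothing added the two barriers lie 0.4 kcal/mol apart; this step is one of the 223 steps counted.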